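Question: for the rearrangement `C[CH:9]([N:8]=[C:3]=O)[C:5](=O)[OH:7]>>C/[C:9](=[N:8]/[C:3](=O)[OH:7])[CH:5]=O`, which bonds change, in what sequence, and how high is the barrier?

Begin with the groups as drawn. In the reactant `C[CH:9]([N:8]=[C:3]=O)[C:5](=O)[OH:7]` the carbon C9 carries four things: a methyl group, the hydrogen H9, the isocyanate nitrogen N8 and the carboxyl carbon C5. The isocyanate carbon C3 stands between N8 and a terminal oxygen. C5 bears a carbonyl oxygen and the hydroxyl oxygen O7. In the product `C/[C:9]([CH:5]=O)=[N:8]/[C:3](=O)[OH:7]` the hydroxyl group has moved over to C3, which is now the carbon of a carbamic acid group, and the former H9 stands on C5, which is now an aldehyde carbon. Four bonds must be made or unmade for this. C5-H9 forms and C3-O7 forms. C9-H9 breaks and C5-O7 breaks. As drawn, C9-N8 rises to a double bond and C3-N8 drops to a single bond. The reacting atoms H9, C9, N8, C3, O7 and C5 close a ring of six atoms at the transition state.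

What would one expect from the structures alone? The forecaster reasoned that the attack of O7 on C3 should be the easy part, since an isocyanate carbon was thought to accept oxygen nucleophiles readily. The forecaster judged the hydrogen shift onto C5 to be the hard part, since C5 would have to give up a strong bond to oxygen while being poorly stabilised. It therefore expected C3-O7 to change before C5-O7. The path was expected to run in two stages through one saddle region, with the cleavage of C5-O7 and the migration of H9 expected in the second. The transition state should then lie midway. The forecaster expected a barrier above that of ordinary addition steps.

Now along the computed path. On conventions, what follows is electronic energy at B3LYP-D3(BJ)/def2-SVP in the gas phase wherever nothing else is named, with each barrier counted from the minimum at the reactant end of the path; also, the charges are IAO charges and the bond orders are of Wiberg's kind, in the IAO basis.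

Near the reactant end the thing to look at is where H9 and O7 stand relative to their old and new partners: 3% into the stretch of the path in which the bonds change, the electronic energy at B3LYP-D3(BJ)/def2-SVP in the gas phase stands at 24.6 kcal/mol above the minimum at the reactant end of the path; C5-H9 is 1.73 Å long (bond order 0.05), C3-O7 is 2.26 Å long (0.06), C9-H9 is 1.13 Å long (0.83), C5-O7 is 1.38 Å long (1.02).

How high is the top? The calculation gives a 75.6 kcal/mol barrier in electronic energy above the minimum at the reactant end of the path at B3LYP-D3(BJ)/def2-SVP in the gas phase, and beside it stands a 75.9 kcal/mol barrier in electronic energy above the minimum at the reactant end of the path at ωB97M-V/def2-TZVP//B3LYP-D3(BJ)/def2-SVP in the gas phase. As for its place, the transition state lies at 39% of the stretch of the path in which the bonds change. On the height: the blind forecast of 57.0 kcal/mol for the barrier in electronic energy above the minimum at the reactant end of the path at B3LYP-D3(BJ)/def2-SVP in the gas phase lies 18.6 kcal/mol under the calculated value. The blind forecast that the transition state would be central holds: judged by how far the bond changes have come, the transition state is central.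

Which of the two transfers goes first, the hydrogen or the hydroxyl group? For the hydrogen, along the path C9-H9 and C5-H9 change together. Set against the hydroxyl transfer, along the path C5-H9 changes before C3-O7, and along the path C5-O7 lags behind C9-H9. The forecast that H9 would migrate after the attack of O7 on C3 therefore does not hold.

Beyond the top the hydroxyl oxygen is the atom to watch, between C5 and C3: 73% into the stretch of the path in which the bonds change, the electronic energy at B3LYP-D3(BJ)/def2-SVP in the gas phase stands at 56.6 kcal/mol above the minimum at the reactant end of the path; C5-H9 is 1.13 Å long (bond order 0.87), C3-O7 is 1.64 Å long (0.69), C9-H9 is 2.17 Å long (0.01), C5-O7 is 1.81 Å long (0.33).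

Regarding the two bonds of O7, the blind forecast that C3-O7 would change before C5-O7 along the path stays open: the calculation does not settle it. With respect to the number of stages, the forecast that the path would run in two stages does not hold: the path has a single stage.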